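`C[C@@:6]1(c2ccncc2)[CH2:5][CH:7]=[N:9]1>>C/[C:6](c1ccncc1)=[N:9]\[CH:7]=[CH2:5]`

`C[Si](C)(C)[C@@:6]1(C)[CH2:5][CH:7]=[N:9]1>>C[Si](C)(C)/[C:6](C)=[N:9]/[CH:7]=[CH2:5]`

Read from left to right, both reactions drawn here are of one class: each is a four-electron ring opening of a 1-azetine.

The 4-pyridyl member and the trimethylsilyl member both start from a four-membered ring of three carbon atoms and one nitrogen atom, with one carbon-nitrogen double bond inside the ring. In both reactants, C7 carries one hydrogen and is doubly bonded to N9, C5 is a methylene carbon between C7 and C6, and C6 is a fully substituted carbon closing the ring to N9. A methyl group stands on C6 in both members. The reaction breaks one bond, C5-C6, and forms no new bond between separate atoms. In the same step, C5-C7 rises to a double bond, N9-C6 rises to a double bond, and C7-N9 drops to a single bond. The one group that is changed is the other substituent on C6: a pyridine ring attached through the carbon opposite its nitrogen in the 4-pyridyl member, and a silicon atom bearing three methyl groups in the trimethylsilyl member. This group thus stands directly on an atom that loses a ring bond. Each product is an open chain in which C5 is a terminal methylene carbon, doubly bonded to C7, and C7 is joined through N9 to C6, which keeps both of its substituents.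

Every barrier below is an electronic energy in the gas phase; a barrier means, for both members, the height above the reactant at its lowest located minimum; both levels use one set of geometries, optimised at B3LYP-D3(BJ)/def2-SVP; gaps of 1.0 kcal/mol or less are left uncalled.

At B3LYP/def2-SVP, the 4-pyridyl member has a barrier of 31.7 kcal/mol and the trimethylsilyl member one of 36.6 kcal/mol; between the two lies a gap of 4.9 kcal/mol, the 4-pyridyl member being the lower.

The 4-pyridyl member's barrier stands at 31.6 kcal/mol and the trimethylsilyl member's at 36.8 kcal/mol at B3LYP-D3(BJ)/def2-SVP: the 4-pyridyl member has the lower barrier, by 5.2 kcal/mol.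

Going from B3LYP/def2-SVP to B3LYP-D3(BJ)/def2-SVP, the barrier of the 4-pyridyl member moves by -0.1 kcal/mol, that of the trimethylsilyl member by +0.2 kcal/mol; the gap, the trimethylsilyl member's barrier less the 4-pyridyl member's, goes from +4.9 kcal/mol to +5.2 kcal/mol: a move of 0.3 kcal/mol.

Over 399 counted pairs, made of 336 reactions of this class, by size, the median move is 0.3 kcal/mol for a barrier and 0.2 kcal/mol for a gap, and eight gaps of ten move by 0.8 kcal/mol or less; counted over the 266 pairs whose gap is called at B3LYP/def2-SVP: the same order at B3LYP-D3(BJ)/def2-SVP in 254, the other order in none, too close to call in 12; the count takes in this pair too.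

With a further pair of the class in view, the gap at B3LYP-D3(BJ)/def2-SVP is estimated as the gap at B3LYP/def2-SVP, plus or minus 0.8 kcal/mol in eight cases of ten; a barrier by itself moves by 0.3 kcal/mol in the median, more than a gap (0.2 kcal/mol) but less than twice as far; the 0.8 kcal/mol comes from the spread of the gaps' moves and says nothing of the error of either level.

Worked on this pair: a move of 0.3 kcal/mol, within the allowance of 0.8 kcal/mol; the pair's order holds: the 4-pyridyl member has the lower barrier at B3LYP/def2-SVP and at B3LYP-D3(BJ)/def2-SVP.

How often such an estimate holds was counted on some computed cases of the class; for further cases it may hold less often.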